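`C[O:6][C@@:7]1(CC(=O)C(F)(F)F)[N:1]=[N:8]1`

The carbon C7 carries a methoxy group, attached through O6, and a methylene group that leads on to a carbonyl carbon bearing a trifluoromethyl group. Its two remaining bonds go to N1 and N8, which are joined to each other by a double bond. The reactant thus holds a three-membered ring of one carbon and two nitrogens. The step as drawn is `C[O:6][C@@:7]1(CC(=O)C(F)(F)F)[N:1]=[N:8]1>>C[O:6][C:7]CC(=O)C(F)(F)F.[N:1]#[N:8]`. The step drawn here, read from left to right, is a loss of dinitrogen from a diazirine to a carbene. Both ring bonds from carbon to nitrogen, C7-N1 and C7-N8, have to break. N1-N8 is drawn as a double bond on the left and as a triple bond in the small product on the right. On the right, C7 has two neighbours, O6 and the methylene carbon, and the carbonyl and trifluoromethyl groups stay as drawn.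

Several questions are open from here. How far do the two ring bonds stretch on the way to the saddle point, and does each stretch to the same extent? What happens at the atoms that stay bonded? Where does the saddle point lie between the two ends, and how high is it?

The reactant has a C7-N1 distance of 1.46 Å at the reactant end of the path and a C7-N8 distance of 1.45 Å. The optimised saddle structure has lengths of 2.01 Å for C7-N1 and 1.71 Å for C7-N8 at the transition state. The bond orders are of Wiberg's kind, in the IAO basis and the charges are IAO charges, at B3LYP-D3(BJ)/def2-SVP. The bond order of C7-N8 at the transition state, 0.69, is larger than that of C7-N1, 0.52. Measured against the product, C7-N1 has covered 45% of the way to its product bond order at the transition state, and C7-N8 has covered 28% of the way to its product bond order. On average the two breaking bonds stand at 36% of their change in bond order, and the saddle point is early. For the bonds that remain, the saddle structure has a bond order of 2.32 for N1-N8 at the transition state and a bond order of 1.27 for O6-C7. What becomes of the charge on the ring carbon? The calculation places C7 with a charge of 0.34 e at the reactant end of the path and C7 with a charge of 0.16 e at the transition state. The path runs in one stage.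

That leaves the energy of the climb and the end of the step. Energies are given in electronic energy at ωB97M-V/def2-TZVP//B3LYP-D3(BJ)/def2-SVP in the gas phase, unless something else is named, and a barrier is counted from the minimum at the reactant end of the path. The saddle point stands at a 29.6 kcal/mol barrier in electronic energy above the minimum at the reactant end of the path at ωB97M-V/def2-TZVP//B3LYP-D3(BJ)/def2-SVP in the gas phase. Beyond it, the step ends with a reaction energy of -3.6 kcal/mol in electronic energy between the minima at the two ends of the path at ωB97M-V/def2-TZVP//B3LYP-D3(BJ)/def2-SVP in the gas phase.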